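Which bonds have to be made and broken in `C[CH:4]=[C:5]=O.C[CH:3]=[C:1]=O>>C[C@@H:4]1[C:5](=O)[C@H:3](C)[C:1]1=O`? The step drawn here, read from left to right, is a [2+2] cycloaddition of two ketenes to a cyclobutane-1,3-dione. Let us take that drawing apart on the board, starting from the left side. You have two molecules of one compound, `CC=C=O`, a ketene with one methyl group, and the labels tell the two copies apart: `C[CH:4]=[C:5]=O` and `C[CH:3]=[C:1]=O`. In the first copy, C4 carries the methyl group and a hydrogen and is double-bonded to C5, and C5 is double-bonded to its oxygen. In the second copy, C3 carries the methyl group and a hydrogen and is double-bonded to C1, and C1 is double-bonded to its oxygen.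

So what must you make? Two bonds form, C4-C1 and C5-C3. Look at the pairing: each new bond joins the methyl-bearing carbon of one molecule to the oxygen-bearing carbon of the other. And what must you break? No bond is lost entirely here. C4-C5 drops to a single bond, and C3-C1 drops to a single bond. The carbon-oxygen double bonds at C5 and C1 stand on both sides of the arrow.

What do you have on the right, then? A new four-membered ring runs C4, C5, C3, C1. C5 and C1 are now ketone carbons opposite each other in that ring, and C4 and C3, also opposite each other, each bear a methyl group and a hydrogen, with a configuration drawn at both centres.

On geometries from B3LYP-D3(BJ)/def2-SVP throughout: electronic energies in the gas phase, with barriers from the separated molecules. From M06-2X/def2-TZVP to ωB97M-V/def2-TZVP this step's barrier goes from 15.9 kcal/mol to 15.4 kcal/mol: by -0.5 kcal/mol. The class's own record, 99 steps computed alike: a median move of -0.4 kcal/mol, eight of ten from -1.3 kcal/mol to +0.2 kcal/mol: this step lies inside that span. Between M06-2X/def2-TZVP and ωB97M-V/def2-TZVP the class's median move is small, -0.4 kcal/mol: on a next step of this class computed alike it is the allowance that counts: 0.9 kcal/mol around the barrier at M06-2X/def2-TZVP with the median added, as in eight of ten or more of these steps. This step's own sum, 15.5 kcal/mol, misses its barrier at ωB97M-V/def2-TZVP by 0.1 kcal/mol: within the allowance; taken as it is, the barrier at M06-2X/def2-TZVP misses that at ωB97M-V/def2-TZVP by 0.5 kcal/mol; this step is itself among the 99 steps counted.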